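`C[Si](C)(C)[CH:5]=[N+:6]=[N-:3].C[C:7]#[C:8]Br`

The bonds change inside a ring of five atoms: C5, N6 and N3 from one partner, C7 and C8 from the other. The three-atom partner is `C[Si](C)(C)[CH:5]=[N+:6]=[N-:3]`. Its carbon C5 carries a trimethylsilyl group and a hydrogen, N6 in the middle bears the formal positive charge, and the terminal N3 bears the negative one. The two-atom partner is `C[C:7]#[C:8]Br`, an alkyne with a methyl group on C7 and a bromine on C8. The product is `C[Si](C)(C)[C@H:5]1[N:6]=[N:3][C:7](C)=[C:8]1Br`, a five-membered ring holding two nitrogens side by side.

Reading the drawings against each other gives the list of changes. C5-C8 forms, which joins the silyl-bearing carbon to the bromine-bearing carbon. N3-C7 forms, which ties the terminal nitrogen to the methyl-bearing carbon. Within the alkyne, C8-C7 drops to a double bond. Within the diazo unit, C5-N6 drops to a single bond. Two new bonds close the ring, and C5 ends up with four different neighbours.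

The drawings leave several things open. Where on the path does the top of the hill lie? How long are the two new bonds there? How high is the hill? And where do the two new bonds stand once the energy has passed the starting level again?

Two conventions are needed for what follows. On the energies, barriers are counted from the complex of the two partners; unless something else is named they are given in electronic energy, in the gas phase, at B3LYP-D3(BJ)/def2-SVP. On the bonds, the bond orders are of Wiberg's kind, in the IAO basis.

Now walk the path from the reactant end and stop at the saddle point, looking at the two gaps across which the ring has to close. In the calculation, 29% into the stretch of the path in which the bonds change, the electronic energy at B3LYP-D3(BJ)/def2-SVP in the gas phase stands at 19.1 kcal/mol above the complex of the two partners; C5-C8 is 2.25 Å long (bond order 0.31), N3-C7 is 2.36 Å long (0.23). On the placement of this point, judged by how far the bond changes have come, the transition state is early.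

The height of the hill is the number a chemist wants next. The optimised saddle point corresponds to a barrier of 19.1 kcal/mol in electronic energy above the complex of the two partners at B3LYP-D3(BJ)/def2-SVP in the gas phase. A single-point energy on the same geometry yields a barrier of 21.9 kcal/mol in electronic energy above the complex of the two partners at ωB97M-V/def2-TZVP//B3LYP-D3(BJ)/def2-SVP in the gas phase.

Is there any resting place between the saddle point and the ring? According to the computed profile, the path runs in one stage.

Each new bond has its own midpoint on the way. For the carbon-carbon contact, C5-C8 is half changed at 43% of the stretch of the path in which the bonds change. For the nitrogen-carbon contact, N3-C7 is half changed at 58% of that stretch.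

The last stop lies on the product side. The things to look at are again the two closing distances, their bond orders, and the energy against the starting complex. There, 74% into the stretch of the path in which the bonds change, the electronic energy at B3LYP-D3(BJ)/def2-SVP in the gas phase stands at 17.3 kcal/mol below the complex of the two partners; C5-C8 is 1.63 Å long (bond order 0.94), N3-C7 is 1.88 Å long (0.75).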